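`C/[CH:5]=[CH:3]/[CH2:1][CH2:6]/[CH:7]=[CH:2]/OC(F)(F)F`

A: Start with the ring of reacting atoms: C5, C3, C1, C6, C7 and C2, six of them, which the saddle point holds in a boat shape. The reactant is `C/[CH:5]=[CH:3]/[CH2:1][CH2:6]/[CH:7]=[CH:2]/OC(F)(F)F`.
B: Read the chain for me.
A: C5 bears the methyl group and is doubly bonded to C3. C3 is joined to the methylene C1, C1 to the methylene C6, C6 to C7, and C7 is doubly bonded to C2, which carries the trifluoromethoxy group.
B: Then the two ends of the chain are C5 and C2. What happens between them?
A: C5-C2 forms. C1-C6 breaks. C3-C1 rises to a double bond and so does C6-C7.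
B: And the old double bonds?
A: C5-C3 drops to a single bond, and C7-C2 drops to a single bond as well. The product is `C[C@@H:5]([CH:3]=[CH2:1])[C@H:2](OC(F)(F)F)[CH:7]=[CH2:6]`, with two vinyl groups and two stereocentres, C5 and C2.
B: One saddle point, then. How high does it stand, and counted from where? A height means nothing until its convention is fixed.
A: The convention: barriers are counted from the reactant at its lowest located minimum; unless something else is named they are given in electronic energy, in the gas phase, at ωB97M-V/def2-TZVP//B3LYP-D3(BJ)/def2-SVP.
B: Good. And the height itself?
A: The calculation finds a barrier in electronic energy above the reactant at its lowest located minimum at ωB97M-V/def2-TZVP//B3LYP-D3(BJ)/def2-SVP in the gas phase that comes to 48.3 kcal/mol.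
B: That is one level on those geometries. What do the others give for the same saddle point?
A: Side by side, on the geometries optimised at B3LYP-D3(BJ)/def2-SVP, the saddle point's and those of the minima on both sides, the barrier in electronic energy above the reactant at its lowest located minimum in the gas phase comes to 40.5 kcal/mol at B3LYP-D3(BJ)/def2-SVP, 40.7 kcal/mol at B3LYP-D3(BJ)/def2-TZVP, 48.4 kcal/mol at ωB97X-D/6-311+G(d,p), 48.9 kcal/mol at ωB97X-D/def2-SVP and 48.3 kcal/mol at ωB97M-V/def2-TZVP.
B: Now take each against the level of the geometry itself. What does changing only the basis set do?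
A: There, going from B3LYP-D3(BJ)/def2-SVP to B3LYP-D3(BJ)/def2-TZVP//B3LYP-D3(BJ)/def2-SVP, in electronic energy in the gas phase, moves the barrier, counted from the reactant at its lowest located minimum, by 0.2 kcal/mol, which counts as about the same.
B: And changing the functional while the basis set stays?
A: In that case, going from B3LYP-D3(BJ)/def2-SVP to ωB97X-D/def2-SVP//B3LYP-D3(BJ)/def2-SVP, in electronic energy in the gas phase, raises the barrier, counted from the reactant at its lowest located minimum, by 8.4 kcal/mol.
B: One comparison is left.
A: Finally, going from B3LYP-D3(BJ)/def2-SVP to ωB97X-D/6-311+G(d,p)//B3LYP-D3(BJ)/def2-SVP, in electronic energy in the gas phase, raises the barrier, counted from the reactant at its lowest located minimum, by 7.9 kcal/mol.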